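How high is the barrier for this azide and this alkene, and where on the path does the transition state lie?

Let us read the drawing together, group by group, and let the structures tell us which atoms to watch. Here is the reaction: `Clc1ccc([N:9]=[N+:5]=[N-:6])cc1.CO/[CH:3]=[CH:4]/C=O>>CO[C@H:3]1[N:6]=[N:5][N:9](c2ccc(Cl)cc2)[C@@H:4]1C=O`.

On the left stands the azide, a chain of three nitrogen atoms. N9 is the end that carries the benzene ring, and that ring has a chlorine atom para to N9. N5 sits in the middle of the chain with a formal positive charge, and N6 is the free end with a formal negative charge. Beside it stands the alkene, whose double bond joins C3 and C4. C3 carries a methoxy group through its oxygen, C4 carries an aldehyde group, and each of these two carbons also has one hydrogen.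

On the right, both ends of the nitrogen chain are tied to those two carbons. N9-C4 forms and N6-C3 forms. The product holds a ring of five atoms: C3, N6, N5, N9 and C4. C4-C3 drops to a single bond, and so does N9-N5. The ring as drawn has its double bond between N5 and N6, and the formal charges are gone. The methoxy group stays on C3, the aldehyde group stays on C4, and the chlorinated benzene ring stays on N9.

As drawn, from left to right, this step is a 1,3-dipolar cycloaddition of an azide to an alkene.

Two conventions come in before we walk along the path. Unless something else is named, barriers are counted from the complex of the two partners and given in electronic energy, in the gas phase, at B3LYP-D3(BJ)/def2-SVP. By bond order is meant the Wiberg bond order in the IAO basis.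

Now take N9-C4 and N6-C3 and watch those two atom pairs. 24% of the way along the stretch of the path in which the bonds change, the electronic energy at B3LYP-D3(BJ)/def2-SVP in the gas phase lies 18.7 kcal/mol above the complex of the two partners; N9-C4 measures 2.30 Å (bond order 0.13), N6-C3 measures 2.31 Å (0.17).

Where, then, does the transition state lie? The transition state is reached at 49% of the stretch of the path in which the bonds change. The two forming bonds have made 40% of their change in bond order at the transition state, on average: by that measure (under 40% early, over 60% late) it is central; where it lies on the way, in per cent of the stretch, is another measure. The path has a single stage.

Now for the other half of your question: how high is the barrier? The calculation gives a 23.6 kcal/mol barrier in electronic energy above the complex of the two partners at B3LYP-D3(BJ)/def2-SVP in the gas phase. Beside it stands a 27.9 kcal/mol barrier in electronic energy above the complex of the two partners at ωB97M-V/def2-TZVP//B3LYP-D3(BJ)/def2-SVP in the gas phase.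

Look once more at N9-C4 and N6-C3. 97% of the way along the stretch of the path in which the bonds change, the electronic energy at B3LYP-D3(BJ)/def2-SVP in the gas phase lies 1.9 kcal/mol below the complex of the two partners; N9-C4 measures 1.60 Å (bond order 0.88), N6-C3 measures 1.55 Å (0.91). The path goes on beyond the point at 97% of that stretch: the energy there is still 9.6 kcal/mol above the minimum at the product end of the path. The step has a -11.5 kcal/mol reaction energy in electronic energy between the minima at the two ends of the path at B3LYP-D3(BJ)/def2-SVP in the gas phase.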